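`Cl[C:2]([CH:5]=[CH2:6])=[CH2:3].c1coc(C[CH:4]=[O:7])c1`

We start with what the drawing gives us: a chlorine on C2 of a four-carbon chain whose ends are C3 and C6, and an aldehyde whose carbon C4 carries a methylene linked to a furan ring. On the board we have `Cl[C:2]([CH:5]=[CH2:6])=[CH2:3].c1coc(C[CH:4]=[O:7])c1>>Cl[C:2]1=[CH:5][CH2:6][O:7][C@@H:4](Cc2ccco2)[CH2:3]1`. The step drawn here, read from left to right, is a hetero-Diels-Alder reaction of a diene with a heterodienophile. Two bonds form, C3-C4 and C6-O7, and a ring of six atoms closes. C2-C5 rises to a double bond, while C3-C2, C5-C6 and C4-O7 each drop to a single bond. The transition state is exo, and the reacting atoms form a ring of six atoms.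

From these structures the forecaster reasoned that a carbonyl partner would be a poor one for an unactivated diene. The forecaster argued that the carbon-oxygen double bond was strong and that the new carbon-oxygen single bond would be comparatively weak. It judged that the chlorine on C2 would do little to ease the barrier. It thought the furan-bearing chain on the aldehyde carbon essentially neutral. It concluded that the barrier should sit above that of the all-carbon case. For the overall energy the forecaster reasoned that two pi bonds would be traded for two sigma bonds. It expected a downhill step with a smaller release than a carbon-only cycloaddition because one new bond would be carbon-oxygen and won at the cost of a strong carbonyl pi bond.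

Before any energy goes on the board, here the level is ωB97M-V/def2-TZVP//B3LYP-D3(BJ)/def2-SVP in the gas phase, energies are told in electronic energy and a barrier is measured from the separated molecules, save where something else is named. The calculation puts the saddle point at a 23.2 kcal/mol barrier at ωB97M-V/def2-TZVP//B3LYP-D3(BJ)/def2-SVP in the gas phase, in electronic energy, above the separated molecules. The blind forecast of 31.0 kcal/mol for the barrier in electronic energy above the separated molecules at ωB97M-V/def2-TZVP//B3LYP-D3(BJ)/def2-SVP in the gas phase came out 7.8 kcal/mol too high.

But which barrier do we mean? The first rung of the ladder gives a 25.3 kcal/mol barrier at ωB97M-V/def2-TZVP//B3LYP-D3(BJ)/def2-SVP in the gas phase, in electronic energy with zero-point energy, above the separated molecules. The enthalpy of activation is the heat content of the saddle point minus that of the separated molecules, with zero-point and thermal energy included. On that rung we write a 24.4 kcal/mol barrier at ωB97M-V/def2-TZVP//B3LYP-D3(BJ)/def2-SVP in the gas phase, in enthalpy, above the separated molecules. Free energy is the next rung, with a 38.3 kcal/mol barrier at ωB97M-V/def2-TZVP//B3LYP-D3(BJ)/def2-SVP in the gas phase, in free energy (harmonic, 1 atm), above the separated molecules. The low modes come next, and we write a 39.3 kcal/mol barrier at ωB97M-V/def2-TZVP//B3LYP-D3(BJ)/def2-SVP in the gas phase, in free energy (low modes after Grimme, 1 atm), above the separated molecules. The last choice is the standard state, which brings us to a 36.4 kcal/mol barrier at ωB97M-V/def2-TZVP//B3LYP-D3(BJ)/def2-SVP in the gas phase, in free energy (harmonic, 1 M), above the separated molecules and to a 37.4 kcal/mol barrier at ωB97M-V/def2-TZVP//B3LYP-D3(BJ)/def2-SVP in the gas phase, in free energy (low modes after Grimme, 1 M), above the separated molecules.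

Where does the step lead? The path ends at a reaction energy of -26.3 kcal/mol at ωB97M-V/def2-TZVP//B3LYP-D3(BJ)/def2-SVP in the gas phase, in electronic energy, between the minima at the two ends of the path. We also have a reaction energy of -23.9 kcal/mol at B3LYP-D3(BJ)/def2-SVP in the gas phase, in electronic energy, between the minima at the two ends of the path. The calculation adds a reaction energy of -30.8 kcal/mol at ωB97M-V/def2-TZVP//B3LYP-D3(BJ)/def2-SVP in the gas phase, in electronic energy, between the separate, relaxed molecules of the two sides. The blind forecast of -15.0 kcal/mol for the reaction energy in electronic energy between the separate, relaxed molecules of the two sides at ωB97M-V/def2-TZVP//B3LYP-D3(BJ)/def2-SVP in the gas phase came out 15.8 kcal/mol too high.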